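Bonds made and broken, by atom label, come straight from this drawing: `C[c:3]1[n:2][n:6](-c2cccc(Cl)c2)[c:1](=O)[o:9]1>>C[C:3]#[N+:2][N-:6]c1cccc(Cl)c1.O=[C:1]=[O:9]`. The step drawn here, read from left to right, is a loss of carbon dioxide from a 1,3,4-oxadiazol-2(3H)-one to a nitrile imine.

Two bonds have to break, C3-O9 and N6-C1, and no pair of atoms that starts out unbonded ends up bonded. The reactant is a five-membered ring running from C3 to N2, N6, C1 and O9, and O9 closes it back onto C3. A methyl group stands on C3, and a phenyl ring with a chlorine meta to the point of attachment stands on N6. C1 carries a carbonyl oxygen outside the ring, an atom without a label. Once both ring bonds are gone, C1 leaves with O9 and that carbonyl oxygen as carbon dioxide, and C1-O9 rises to a double bond. The other product is an open chain in which C3-N2 rises to a triple bond. The reactant is drawn without formal charges, whereas this chain has a positive charge on N2 and a negative charge on N6.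

Every barrier here is an electronic energy at B3LYP-D3(BJ)/def2-SVP; barriers are heights above the reactant at its lowest located minimum; no structure was relaxed in a solvent model: each such model acts on the gas-phase geometries as they are. The barrier of this step is 53.8 kcal/mol in the gas phase, 49.7 kcal/mol in a conductor-like polarizable continuum model of acetonitrile, and the shift is -4.1 kcal/mol. Among the steps counted for the class, 111 in all, the same change of medium shifts the barrier by -4.0 kcal/mol in the median, and by -5.4 kcal/mol to -2.7 kcal/mol in eight of ten; this step is one of the counted; it lies within that span. Should a further step of the class come up, take 4.0 kcal/mol off the value in the gas phase, and the result estimates that step's barrier in the conductor-like model of acetonitrile, the margin being 1.4 kcal/mol (so far does the span reach from its median); the margin takes up the spread of the shift: how near a continuum model comes to a real solvent is another matter. Taking this step as the case, 53.8 kcal/mol less 4.0 kcal/mol is 49.8 kcal/mol, while the conductor-like model of acetonitrile gives 49.7 kcal/mol; the gap, 0.1 kcal/mol, lies inside the margin; with nothing taken off the gap would be 4.1 kcal/mol.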